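`Cl[C:9]1=[CH:3][CH:6]=[CH:10][CH2:1][CH2:11]1.O=C1OC(=O)[CH:8]=[CH:13]1`

Bonds to make and break, all between named atoms: H1-C13, H11-C8, H1-C1 and C11-H11, in this reaction: `Cl[C:9]1=[CH:3][CH:6]=[CH:10][CH2:1][CH2:11]1.O=C1OC(=O)[CH:8]=[CH:13]1>>Cl[c:9]1[cH:3][cH:6][cH:10][cH:1][cH:11]1.O=C1OC(=O)[CH2:8][CH2:13]1`. As drawn, from left to right, this step is a transfer of two hydrogens from a dihydroarene to an alkene, drawn as one step.

The hydrogens start on `Cl[C:9]1=[CH:3][CH:6]=[CH:10][CH2:1][CH2:11]1`, a six-membered carbon ring with a chlorine on C9. Going round the ring as drawn: C9 is double-bonded to C3, C3 single-bonded to C6, and C6 double-bonded to C10, so the two ring double bonds are conjugated. C10 is joined to C1, C1 to C11, and C11 back to C9. C1 and C11 are the two ring methylene carbons, neighbours, each carrying two hydrogens, one of them named: H1 on C1, H11 on C11. C9 bears the chlorine and no hydrogen, and it is bonded to C11.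

The partner is `O=C1[CH:13]=[CH:8]C(=O)O1`, maleic anhydride: a five-membered ring of four carbons and one oxygen, with a carbonyl carbon on each side of the ring oxygen. C8 and C13 are the two ring carbons joined by the double bond, each with one hydrogen and each bonded to a carbonyl carbon.

H1 moves from C1 to C13 and H11 from C11 to C8: H1-C1 and C11-H11 break, H1-C13 and H11-C8 form. C13-C8 drops to a single bond. In the six-membered ring, C1-C11, C1-C10, C11-C9 and C3-C6 gain double-bond character, and C9-C3 and C6-C10, double in the diene, become bonds of the new benzene ring, which keeps its chlorine on C9. C8 and C13 are now methylene carbons of succinic anhydride.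

The geometries come from B3LYP-D3(BJ)/def2-SVP; the barriers, electronic energies in the gas phase, count from the separated molecules. This step's barrier is 18.3 kcal/mol at B3LYP-D3(BJ)/def2-SVP and 22.1 kcal/mol at B3LYP-D3(BJ)/def2-TZVP: it moves by +3.8 kcal/mol. Of its class 32 steps are computed alike: for them that move has a median of +4.1 kcal/mol, and eight of ten lie between +3.4 kcal/mol and +4.9 kcal/mol: this step lies inside that span. A next step of this class computed alike: its barrier at B3LYP-D3(BJ)/def2-SVP plus the class's median, give or take 0.8 kcal/mol, is what to expect at B3LYP-D3(BJ)/def2-TZVP: it held in eight of ten or more of these steps. This step's own sum, 22.4 kcal/mol, misses its barrier at B3LYP-D3(BJ)/def2-TZVP by 0.3 kcal/mol: within the allowance; with nothing added the two barriers lie 3.8 kcal/mol apart; this step is itself among the 32 steps counted. On the same geometries the more reliable ωB97M-V/def2-TZVP gives this step a barrier of 30.0 kcal/mol.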